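The 2-pyridyl member is drawn as `COC(=O)C[C:4]#[N+:9][S-:7].c1ccc([C:8]#[CH:2])nc1>>COC(=O)C[c:4]1[n:9][s:7][c:8](-c2ccccn2)[cH:2]1`, and the 2-furyl member as `COC(=O)C[C:4]#[N+:9][S-:7].c1coc([C:8]#[CH:2])c1>>COC(=O)C[c:4]1[n:9][s:7][c:8](-c2ccco2)[cH:2]1`.

One class holds both reactions shown: taken from left to right as drawn, either one is a 1,3-dipolar cycloaddition of a nitrile sulfide to an alkyne.

Common to both members is the nitrile sulfide on the left-hand side, a chain in which C4 is triply bonded to N9 and N9 is bonded to S7, with a positive formal charge on N9 and a negative one on S7. C4 also carries a methylene group that leads on to a methyl ester. Beside this molecule stands a terminal alkyne, C2 triply bonded to C8, with hydrogen on C2. The right-hand side of each reaction is one molecule, an isothiazole, whose ring has five members and which carries no formal charges. Its ring runs C4, N9, S7, C8, C2 and back to C4. The new bonds, in both reactions, are C4-C2 and S7-C8. The triple bonds C4-N9 and C2-C8 are gone, and each of these atom pairs remains joined as a ring bond. The one group changed is the ring on C8. The 2-pyridyl member has a six-membered ring with one nitrogen, the 2-furyl member a five-membered ring with one oxygen. Each is attached through the carbon next to its heteroatom. On both sides that group sits directly on C8: an alkyne carbon on the left, and on the right a ring carbon bonded to S7 and C2.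

Structures are not part of the comparison: reactants and products are those of B3LYP-D3(BJ)/def2-SVP, and so are the harmonic frequencies; the reaction energies compared come from the single level B3LYP-D3(BJ)/def2-SVP, for the gas phase; two reaction energies within 1.0 kcal/mol of each other are too close to call; otherwise the more negative one is named as the lower; either member's reaction energy is a difference between the separate, relaxed molecules of the two sides: right-hand side less left-hand side; the conditions behind a free energy are an ideal gas at 1 atm for each molecule, and 298.15 K; where two molecules become one, the free motion of two is traded for vibration in one, and the entropy so lost puts the reaction energy in free energy above the electronic one.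

Taken in electronic energy, the reaction energy is -88.6 kcal/mol in the 2-pyridyl member's case and -85.9 kcal/mol in the 2-furyl member's: a difference of 2.7 kcal/mol, and the 2-pyridyl member lies lower.

In free energy the 2-pyridyl member shows a reaction energy of -70.1 kcal/mol, the 2-furyl member one of -67.3 kcal/mol; the two differ by 2.8 kcal/mol, with the 2-pyridyl member the lower.

On paper, the 2-furyl member's reaction forwards and the 2-pyridyl member's backwards add up to an exchange, whose energy is the 2-furyl member's reaction energy less the 2-pyridyl member's.

The 2-pyridyl member's reaction energy shifts by +18.5 kcal/mol between electronic energy and free energy; the 2-furyl member's shifts by +18.6 kcal/mol; that takes the difference from +2.7 kcal/mol to +2.8 kcal/mol: a change of 0.1 kcal/mol.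

In this class, where 363 pairs of 281 reactions are counted, a reaction energy shifts by 16.9 kcal/mol in the median, a difference by 0.3 kcal/mol (sizes only); eight in ten differences change by 0.8 kcal/mol at most; a lower member is named in electronic energy in 186 pairs; in free energy that member stays lower in 170, gives way in none, and the call is too close in 16; that count includes this pair.

Given a further pair from this class, the difference in electronic energy serves as the estimate in free energy, to within 0.8 kcal/mol eight times out of ten; the ranking is kept in 170 of 186 ranked pairs; the 0.3 kcal/mol of a difference compares with 16.9 kcal/mol for a reaction energy on its own: at least double; the 0.8 kcal/mol reflects how the differences scatter, not how accurate the harmonic treatment is.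

Carried over unchanged, this pair's difference would be off by 0.1 kcal/mol, within the 0.8 kcal/mol allowed; and the 2-pyridyl member keeps the lower reaction energy from electronic energy to free energy.

How often such an estimate holds was counted on some computed cases of the class; for further cases it may hold less often.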